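`C[C:3](C)=[C:7]=O.FC(F)[C:4]#[CH:2]>>C[C:3]1(C)[C:7](=O)[C:4](C(F)F)=[CH:2]1`

`C[C:3](C)=[C:7]=O.C[C:4]#[CH:2]>>C[C:3]1(C)[C:7](=O)[C:4](C)=[CH:2]1`

Taken from left to right as drawn, the one reaction is a [2+2] cycloaddition of a ketene with an alkyne to a cyclobutenone and so is the other.

The single change between the two structures is the group on C4: a difluoromethyl group in the difluoromethyl member, a methyl group in the methyl member. Each left-hand side holds two molecules. One is the same ketene in both members, with C3 carrying two methyl groups and joined by a double bond to C7, which carries the oxygen. The other is a terminal alkyne whose triple bond joins C4 to C2, with C2 carrying hydrogen and C4 carrying the varied group. Each right-hand side holds one molecule, a cyclobutenone. Two bonds form, in both members alike: C3-C2 and C7-C4. C3-C7, double in the ketene, is single in the product, and C4-C2, triple in the alkyne, is double in the product; no bond between two of these atoms is gone entirely. The ring consists of C3, C7, C4 and C2, in that order. The varied group stands directly on C4, an atom whose bonds change, on both sides: on the left-hand side at the substituted end of the alkyne, on the right-hand side on the ring carbon between C7 and C2.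

Both reaction energies are defined alike: the difference between the separate, relaxed molecules of the two sides, with the left-hand side subtracted; the same structures, optimised at B3LYP-D3(BJ)/def2-SVP, are used for both kinds of energy, and the harmonic frequencies come from that level; the reaction energies compared come from the single level B3LYP-D3(BJ)/def2-SVP, for the gas phase; which member has the lower, that is the more negative, reaction energy is said only for differences above 1.0 kcal/mol; the conditions behind a free energy are an ideal gas at 1 atm for each molecule, and 298.15 K; a product that is one molecule has less free motion than the two reactants had, and only the free energy counts that loss of entropy. The difluoromethyl member's reaction energy in electronic energy amounts to -48.4 kcal/mol, the methyl member's to -44.7 kcal/mol, so that the difluoromethyl member lies 3.7 kcal/mol lower. The difluoromethyl member has a reaction energy of -32.1 kcal/mol in free energy, the methyl member one of -29.2 kcal/mol: a difference of 2.9 kcal/mol, and the difluoromethyl member lies lower. The difference, the methyl member's reaction energy less the difluoromethyl member's, is what a formal exchange would cost or give: the methyl member's reaction forwards together with the difluoromethyl member's backwards. From electronic energy to free energy, +16.3 kcal/mol is the shift of the difluoromethyl member's reaction energy and +15.5 kcal/mol that of the methyl member's: the difference goes from +3.7 kcal/mol to +2.9 kcal/mol, a change of 0.8 kcal/mol. For 63 pairs from 55 reactions of the class, one reaction energy shifts by 15.6 kcal/mol and a pair's difference by 0.6 kcal/mol (median sizes); in eight pairs out of ten the difference changes by 1.5 kcal/mol at most; a lower member is named in electronic energy in 57 pairs; in free energy that member stays lower in 54, gives way in none, and the call is too close in 3; that count includes this pair. In the case of one more pair from this class, no correction is applied: the difference in electronic energy is taken over in free energy, and eight times out of ten that misses by 1.5 kcal/mol or less; in 54 of the 57 ranked pairs the lower member stays the same; one reaction energy alone shifts by 15.6 kcal/mol in the median, at least double the 0.6 kcal/mol of a difference; the 1.5 kcal/mol reflects how the differences scatter, not how accurate the harmonic treatment is. The rule, applied to this pair, misses by 0.8 kcal/mol, within the 1.5 kcal/mol allowed; the difluoromethyl member stays the lower member, in electronic energy and in free energy.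

How often such an estimate holds was counted on some computed cases of the class; for further cases it may hold less often.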